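Start with what sits around the reacting atoms in `C[C:1](=[O:3])[C:4](=[C:9]=[O:6])C(C)C`. C4 carries an isopropyl group, C1 carries a methyl group and a double bond to O3, and C9 is the central ketene carbon with O6 on it. The other partner, `[CH:5]#[CH:7]`, is acetylene, with one hydrogen on each of C5 and C7. As drawn, the step is `CC(C)[C:4]([C:1](C)=[O:3])=[C:9]=[O:6].[CH:5]#[CH:7]>>CC(C)[c:4]1[c:1](C)[o:3][cH:5][cH:7][c:9]1=[O:6]`.

The step drawn here, read from left to right, is a [4+2] cycloaddition of an alpha-oxoketene with an alkyne to a 4H-pyran-4-one.

Two bonds form, O3-C5 and C9-C7. C4 sits between C1 and C9, so the chain O3, C1, C4, C9 runs unbroken from one new bond to the other. The isopropyl group stays on C4, the methyl group stays on C1, and O6 stays on C9. The product, `Cc1occc(=O)c1C(C)C`, has a six-membered ring.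

The forecaster pictured O3 as the nucleophilic end of that chain and C9 as the strongly electrophilic one. It reasoned that attack of the acetylene pi bond on C9 would be the best orbital interaction on offer, so C9-C7 should form before O3-C5. The forecaster argued that a stepwise route would leave an unstabilized vinyl-type fragment at C5, so the path should run in one stage. The transition state was expected to be central, with partial bonding at both ends. The forecaster reasoned that an unactivated acetylene and a ketene forced to bend would set the height of the barrier.

Now for the calculation. What follows is electronic energy at B3LYP-D3(BJ)/def2-SVP in the gas phase wherever nothing else is named, with each barrier counted from the complex of the two partners. Also, by bond order is meant the Wiberg bond order in the IAO basis, by charge the IAO charge.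

Watch O3-C5 and C9-C7: 3% into the stretch of the path in which the bonds change, the electronic energy at B3LYP-D3(BJ)/def2-SVP in the gas phase stands at 15.1 kcal/mol above the complex of the two partners; O3-C5 is 2.40 Å long (bond order 0.05), C9-C7 is 2.44 Å long (0.09).

Where does the transition state lie? The transition state lies at 32% of the stretch of the path in which the bonds change. As to its character, the blind forecast that the transition state would be central does not hold: the two forming bonds have made 24% of their change in bond order at the transition state, on average: by that measure (under 40% early, over 60% late) it is early; where it lies on the way, in per cent of the stretch, is another measure.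

How high is the climb? The calculation puts it at a barrier of 27.6 kcal/mol in electronic energy above the complex of the two partners at ωB97M-V/def2-TZVP//B3LYP-D3(BJ)/def2-SVP in the gas phase. Beside that stands a barrier of 21.6 kcal/mol in electronic energy above the complex of the two partners at B3LYP-D3(BJ)/def2-SVP in the gas phase. The blind forecast of 26.0 kcal/mol for the barrier in electronic energy above the complex of the two partners at B3LYP-D3(BJ)/def2-SVP in the gas phase came out 4.4 kcal/mol too high.

Concerning the sequence of the new bonds, the blind forecast that C9-C7 would change before O3-C5 along the path stays open: the calculation does not settle it. The forecast that the path would run in one stage holds: the path has a single stage.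

Now back to O3-C5 and C9-C7: 99% into the stretch of the path in which the bonds change, the electronic energy at B3LYP-D3(BJ)/def2-SVP in the gas phase stands at 46.0 kcal/mol below the complex of the two partners; O3-C5 is 1.43 Å long (bond order 1.03), C9-C7 is 1.50 Å long (1.03).

At 99% of that stretch the path is not yet at its end: the energy there lies 15.5 kcal/mol above the minimum at the product end of the path. The calculation finds a -61.5 kcal/mol reaction energy in electronic energy between the minima at the two ends of the path at B3LYP-D3(BJ)/def2-SVP in the gas phase.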